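Question: which bonds change in `C[S@@:4](=[O:1])[CH2:7][CH2:9]c1ccoc1>>C[S:4][OH:1].c1cc([CH:9]=[CH2:7])co1`, what barrier do two kinds of calculation give for this step, and what does that say for a next step of its class?

The bond to be made is H9-O1, the bonds to be broken are H9-C9 and C7-S4, C9-C7 rises to a double bond, and S4-O1 drops to a single bond. As drawn, from left to right, this step is a sulfoxide syn elimination.

The reactant, `C[S@@:4](=[O:1])[CH2:7][CH2:9]c1ccoc1`, is a neutral sulfoxide with no formal charge drawn on any atom. S4 is a stereocentre as drawn, and it bears three groups: a methyl group, the doubly bonded oxygen O1, and the methylene carbon C7. C7 carries two hydrogens and is joined to S4 and to C9. C9 is a second methylene carbon. It is joined to C7 and to a beta carbon of a furan ring, and H9 is one of its two hydrogens. The chain between S4 and the ring is therefore two carbons long, with C7 on the sulfur side and C9 on the ring side. The oxygen that takes up H9 sits on S4, and the hydrogen it takes up sits on C9. The furan ring and the methyl group stand in none of the changing bonds.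

One neutral molecule gives two neutral molecules. The first is `C[S:4][OH:1]`, a sulfenic acid, in which S4 bears the methyl group and a new hydroxyl group made of O1 and the former H9. The second is `[CH2:7]=[CH:9]c1ccoc1`, a vinylfuran, whose new double bond joins C9, still on the ring, to C7, now a terminal methylene end.

Both barriers are electronic energies in the gas phase, counted from the reactant at its lowest located minimum, on geometries from B3LYP-D3(BJ)/def2-SVP. This step's barrier reads 33.8 kcal/mol at M06-2X/def2-TZVP and 35.4 kcal/mol at ωB97M-V/def2-TZVP, a move by +1.6 kcal/mol. The 48 steps of its class computed alike show +1.6 kcal/mol in the median for that change, eight of ten between +1.1 kcal/mol and +1.8 kcal/mol: this step lies inside that span. A next step of this class computed alike: its barrier at M06-2X/def2-TZVP plus the class's median, give or take 0.5 kcal/mol, is what to expect at ωB97M-V/def2-TZVP: it held in eight of ten or more of these steps. For this step too the sum came within the allowance: 35.4 kcal/mol, 0.0 kcal/mol from its barrier at ωB97M-V/def2-TZVP; with nothing added the two barriers lie 1.6 kcal/mol apart; this step is one of the 48 steps counted.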